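`CC(C)/[CH:5]=[S+:3]/[O-:6].C[C:1]#[C:4]Br>>CC(C)[C@@H:5]1[S:3][O:6][C:1](C)=[C:4]1Br`

`COc1ccc(/[CH:5]=[S+:3]/[O-:6])cc1.C[C:1]#[C:4]Br>>COc1ccc([C@@H:5]2[S:3][O:6][C:1](C)=[C:4]2Br)cc1`

The pair shown is made of two reactions of a single class: from left to right as drawn, a 1,3-dipolar cycloaddition of a sulfine (a thiocarbonyl oxide) to an alkyne each time.

One group separates the two reactions: C5 bears an isopropyl group in the isopropyl member and a 4-methoxyphenyl group in the 4-methoxyphenyl member. The left-hand side of each reaction holds two molecules. One is the sulfine, in which C5 carries a hydrogen atom and the varied group and is double-bonded to S3; S3 has a formal positive charge and is bonded to O6, which has a formal negative charge. The other, common to both members, is an alkyne: C1 and C4 are joined by a triple bond, with a methyl group on C1 and a bromine atom on C4. The right-hand side holds one molecule, a ring of five atoms running C5, S3, O6, C1, C4 and back to C5, and its structure is drawn with no formal charges. The right-hand side has two bonds that the left-hand side lacks: C5-C4 forms, and O6-C1 forms. C5-S3 drops to a single bond, and C4-C1 drops to a double bond. The varied group sits directly on C5 on both sides of each reaction, and C5 is an atom whose bonds change. The isopropyl group is joined to C5 through its central carbon, the 4-methoxyphenyl group through the ring carbon para to the methoxy group.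

The same structures, those optimised at B3LYP-D3(BJ)/def2-SVP, are used at both levels; the reaction energies compared are electronic ones, for the gas phase; right-hand side less left-hand side, taken between the separate, relaxed molecules of the two sides: that is either member's reaction energy; reaction energies are ranked with their signs, the more negative being the lower, and not ranked at 1.0 kcal/mol or less apart. The isopropyl member has a reaction energy of -71.9 kcal/mol at B3LYP-D3(BJ)/def2-SVP, the 4-methoxyphenyl member one of -66.0 kcal/mol; the two differ by 5.9 kcal/mol, with the isopropyl member the lower. At B3LYP-D3(BJ)/def2-TZVP the reaction energy of the isopropyl member is -53.1 kcal/mol and that of the 4-methoxyphenyl member -48.8 kcal/mol; the difference comes to 4.3 kcal/mol, and the lower value belongs to the isopropyl member. The difference, the 4-methoxyphenyl member's reaction energy less the isopropyl member's, is itself a reaction energy: that of a formal exchange, the 4-methoxyphenyl member's reaction run forwards and the isopropyl member's run backwards. From B3LYP-D3(BJ)/def2-SVP to B3LYP-D3(BJ)/def2-TZVP, +18.8 kcal/mol is the shift of the isopropyl member's reaction energy and +17.2 kcal/mol that of the 4-methoxyphenyl member's; the difference between the two changes by 1.6 kcal/mol, from +5.9 kcal/mol to +4.3 kcal/mol. Within the class (566 counted pairs from 461 reactions), one reaction energy shifts by 18.9 kcal/mol and a pair's difference by 0.6 kcal/mol (median sizes); in eight pairs out of ten the difference changes by 1.3 kcal/mol at most; 435 pairs can be ranked at B3LYP-D3(BJ)/def2-SVP, and at B3LYP-D3(BJ)/def2-TZVP the ranking is unchanged in 389, reversed in none and lost, as too close, in 46; this pair was itself counted. Given a further pair from this class, the difference at B3LYP-D3(BJ)/def2-SVP serves as the estimate at B3LYP-D3(BJ)/def2-TZVP, to within 1.3 kcal/mol eight times out of ten; the lower member stays the lower in 389 of 435 pairs that can be ranked; the 0.6 kcal/mol of a difference compares with 18.9 kcal/mol for a reaction energy on its own: at least double; the 1.3 kcal/mol reflects how the differences scatter, not how accurate either level is. Carried over unchanged, this pair's difference would be off by 1.6 kcal/mol, outside the 1.3 kcal/mol allowed; at B3LYP-D3(BJ)/def2-SVP as at B3LYP-D3(BJ)/def2-TZVP, the lower reaction energy belongs to the isopropyl member.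

How often such an estimate holds was counted on some computed cases of the class; for further cases it may hold less often.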